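Which bonds have to be made and broken in `CC(C)(C)[CH2:8][CH2:2][N+:4](C)(C)[O-:5]>>CC(C)(C)[CH:8]=[CH2:2].C[N:4](C)[OH:5]`, and what does its barrier come to?

The step drawn here, read from left to right, is a Cope elimination. The bond to make is H8-O5, the bonds to break are H8-C8 and C2-N4, and C8-C2 rises to a double bond. The reactant, `CC(C)(C)[CH2:8][CH2:2][N+:4](C)(C)[O-:5]`, is an amine oxide. N4 carries a formal positive charge and is bonded to two methyl groups, to C2 and to O5, and O5 carries a formal negative charge. C2 is a methylene group joined to N4 and C8. C8 is also a methylene group, and it bears H8, a second hydrogen and a tert-butyl group. O5 and H8 belong to the same molecule, linked through N4, C2 and C8. Two neutral molecules come out. One is the alkene `[CH2:2]=[CH:8]C(C)(C)C`, with C8 bearing the tert-butyl group and one hydrogen, and C2 bearing two hydrogens. The other is the hydroxylamine `C[N:4](C)[OH:5]`, where O5 bears the former H8 and N4 has lost its formal charge.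

Geometries from B3LYP-D3(BJ)/def2-SVP; on them electronic energies in the gas phase, barriers from the reactant at its lowest located minimum. This step's barrier reads 18.6 kcal/mol at B3LYP/def2-SVP and 18.2 kcal/mol at B3LYP-D3(BJ)/def2-SVP, a move by -0.4 kcal/mol. For that change the class's median is +0.6 kcal/mol over 58 steps computed alike; eight of ten lie between -0.2 kcal/mol and +1.3 kcal/mol; this step lies under the lower end of that span. The class's median move, +0.6 kcal/mol, is smaller than the allowance, so it is the allowance that counts; for a next step computed alike expect the barrier at B3LYP-D3(BJ)/def2-SVP within 0.8 kcal/mol of its barrier at B3LYP/def2-SVP plus the class's median: it held in eight of ten or more of these steps. With nothing added this step's barriers at B3LYP/def2-SVP and at B3LYP-D3(BJ)/def2-SVP lie 0.4 kcal/mol apart; the class's median added gives a sum of 19.2 kcal/mol, 1.0 kcal/mol away: outside the allowance; for this one step adding the median widens the miss. This step is one of the 58 steps counted. With the geometries unchanged, a better level, ωB97M-V/def2-TZVP, gives this step a barrier of 27.6 kcal/mol.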